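Notes to self on `Br[C:6]#[CH:5].C[B:4](C)[Cl:9]>>C[B:4](C)/[CH:5]=[C:6](/Br)[Cl:9]`. C5-B4 and C6-Cl9 are the new bonds, B4-Cl9 is lost, and C5-C6 is drawn triple on the left and double on the right. As drawn, from left to right, this step is a haloboration of an alkyne, boron and the halogen adding to one side over four centres. Reading the two sides atom by atom: C5 keeps its hydrogen and takes B4, which still carries its two methyl groups. C6 keeps its bromine and takes Cl9, so on the right C6 holds two different halogens. Cl9 changes partners, from boron to carbon, and the four atoms to watch are B4, Cl9, C5 and C6.

All the structures used below, the saddle point and the minima on both sides, were optimised at B3LYP-D3(BJ)/def2-SVP, and every other level here is a single point on those structures. Each number belongs to a level, and I need to note which one every time. Open questions for later me: how high is the saddle point above the two starting molecules at the geometry's own level? What is the energy difference between the two sides of the step? How far do those two numbers differ at the other levels?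

Unless something else is named, an energy here is an electronic energy at B3LYP-D3(BJ)/def2-SVP in the gas phase and a barrier is counted from the separated molecules. For this step the calculation has a 15.7 kcal/mol barrier in electronic energy above the separated molecules at B3LYP-D3(BJ)/def2-SVP in the gas phase. Across the step to `CB(C)/C=C(\Cl)Br` there is a reaction energy of -20.4 kcal/mol in electronic energy between the separate, relaxed molecules of the two sides at B3LYP-D3(BJ)/def2-SVP in the gas phase.

The next level swaps the basis set and keeps the functional. There the step has an 18.3 kcal/mol barrier in electronic energy above the separated molecules at B3LYP-D3(BJ)/def2-TZVP//B3LYP-D3(BJ)/def2-SVP in the gas phase. In electronic energy in the gas phase, the change from B3LYP-D3(BJ)/def2-SVP to B3LYP-D3(BJ)/def2-TZVP//B3LYP-D3(BJ)/def2-SVP raises the barrier, counted from the separated molecules, by 2.6 kcal/mol. Across the step, this single point has a reaction energy of -18.1 kcal/mol in electronic energy between the separate, relaxed molecules of the two sides at B3LYP-D3(BJ)/def2-TZVP//B3LYP-D3(BJ)/def2-SVP in the gas phase.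

The last level swaps the functional and keeps the basis set of the geometry. Here the step has a 13.2 kcal/mol barrier in electronic energy above the separated molecules at PBE0-D3(BJ)/def2-SVP//B3LYP-D3(BJ)/def2-SVP in the gas phase. In electronic energy in the gas phase, the change from B3LYP-D3(BJ)/def2-SVP to PBE0-D3(BJ)/def2-SVP//B3LYP-D3(BJ)/def2-SVP lowers the barrier, counted from the separated molecules, by 2.5 kcal/mol. Across the step, this single point has a reaction energy of -23.1 kcal/mol in electronic energy between the separate, relaxed molecules of the two sides at PBE0-D3(BJ)/def2-SVP//B3LYP-D3(BJ)/def2-SVP in the gas phase.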